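Start with what sits at the reacting atoms as the drawing gives them: `C[C:7](=[O:1])[CH:8]=[C:4]=[O:2].C[C:5](c1cc(F)cc(F)c1)=[O:9]>>C[C:7]1=[CH:8][C:4](=[O:2])[O:9][C@@:5](C)(c2cc(F)cc(F)c2)[O:1]1`. As drawn, from left to right, this step is a [4+2] cycloaddition of an alpha-oxoketene with a carbonyl compound to a 1,3-dioxin-4-one.

The oxoketene is a chain of four carbons. C7 carries a methyl group and its carbonyl oxygen O1. Next to it, C8 bears one hydrogen and a double bond to C4. C4 is the ketene carbon, with a double bond on each side, one to C8 and one to O2, and it bears no other group. The partner is an aryl ketone. Its carbonyl carbon C5 carries the oxygen O9, a methyl group and a phenyl ring with a fluorine atom on each of the two meta positions. The fluorine atoms stand on ring carbons, one of which is never a reacting atom here.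

Four atoms of the oxoketene take part, O1, C7, C8 and C4, and two of the ketone, C5 and O9. Two bonds form between the partners, and none breaks as drawn. O1-C5 forms, joining the oxygen of the oxoketene's ketone group to the ketone carbon. C4-O9 forms, joining the ketene carbon to the ketone oxygen. C5-O9 drops to a single bond. O1-C7 drops to a single bond. C8-C4 drops to a single bond. C7-C8 rises to a double bond.

New in the product is a six-membered ring with two oxygen atoms, both bonded to C5. C5 now bears O1, O9, the methyl group and the aryl group, and it is drawn as a stereocentre of one configuration. C4 now bears O9 and keeps O2 as a carbonyl oxygen, while C8 keeps its hydrogen.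

Counted from the complex of the two partners: electronic energies, gas phase, geometries from B3LYP-D3(BJ)/def2-SVP throughout. At B3LYP-D3(BJ)/def2-SVP the saddle point lies 1.5 kcal/mol below the separated molecules and above the complex to which they first bind, 10.3 kcal/mol below them: the barriers here count from that complex. The depth of the complex is no sharp number here: in a double-zeta basis close partners borrow each other's basis functions, and that lowers both the complex and the transition state by a few kcal/mol against the separated molecules. 8.8 kcal/mol at B3LYP-D3(BJ)/def2-SVP, 12.8 kcal/mol at ωB97M-V/def2-TZVP: this step's barrier moves by +4.0 kcal/mol between the two. The class's own record, 248 steps computed alike: a median move of +3.2 kcal/mol, eight of ten from +2.1 kcal/mol to +3.8 kcal/mol: this step lies over the upper end of that span. For a next step of this class computed alike: add the class's median to the barrier at B3LYP-D3(BJ)/def2-SVP and allow for 1.1 kcal/mol: in eight of ten or more of these steps the sum lay that near the barrier at ωB97M-V/def2-TZVP. On this step itself 8.8 kcal/mol with the median added gives 12.0 kcal/mol, 0.8 kcal/mol from the 12.8 kcal/mol at ωB97M-V/def2-TZVP: within that allowance; that allowance is the span's longer side: a step can lie beyond the nearer end of the span and within the allowance; taken as it is, the barrier at B3LYP-D3(BJ)/def2-SVP misses that at ωB97M-V/def2-TZVP by 4.0 kcal/mol; this step is one of the 248 steps counted.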